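I start at the reactant end of the path, with every bond as drawn. The reaction is `[H]/[N:6]=[C:5](\N)[CH2:7][CH:3](N)[CH2:9]C>>N[C:5]([NH2:6])=[CH2:7].C/[CH:9]=[CH:3]\N`. I walk along the chain of the reactant. C5 carries an amino group and a double bond to N6, and N6 bears one hydrogen. C7 is a methylene that links C5 to C3. C3 bears a second amino group and is joined to C9. C9 carries a methyl group and the hydrogen H9.

Now I read the right-hand side. There are two molecules, `[CH2:7]=[C:5](N)[NH2:6]` and `C/[CH:9]=[CH:3]\N`. So the chain has to come apart, and the cut is at C3-C7. H9 has moved too: it sits on N6 now. That gives me the list. The N6-H9 bond forms. C9-H9 breaks. C3-C7 breaks. C3-C9 rises to a double bond. C5-C7 rises to a double bond. C5-N6 drops to a single bond.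

I trace the atoms involved: N6, C5, C7, C3, C9, H9, and back to N6. The reacting atoms form a ring of six atoms at the transition state. I settle on that ring and move on.

Three things are open. Where does the transition state lie? How high is it? And do the bonds change together or one after the other?

I fix my terms now. Barriers are counted from the minimum at the reactant end of the path; unless something else is named they are given in electronic energy, in the gas phase, at B3LYP-D3(BJ)/def2-SVP. Also, by bond order is meant the Wiberg bond order in the IAO basis.

I take a point on the climb and look at three bonds: the N-H contact that is to form, and the two bonds that are to break. At 24% of the stretch of the path in which the bonds change the electronic energy at B3LYP-D3(BJ)/def2-SVP in the gas phase is 27.6 kcal/mol above the minimum at the reactant end of the path, with N6-H9 at 1.85 Å (bond order 0.07), C9-H9 at 1.11 Å (0.86), C3-C7 at 1.99 Å (0.75).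

Next I go to the top of the climb. Where is it? The transition state lies at 60% of the stretch of the path in which the bonds change. What do the same three bonds look like there? At 60% of the stretch of the path in which the bonds change the electronic energy at B3LYP-D3(BJ)/def2-SVP in the gas phase is 48.4 kcal/mol above the minimum at the reactant end of the path, with N6-H9 at 1.33 Å (bond order 0.43), C9-H9 at 1.36 Å (0.46), C3-C7 at 2.37 Å (0.31). I place that saddle point on the scale of the whole change. Judged by how far the bond changes have come, the transition state is central.

How high is it? The climb comes out as a barrier in electronic energy above the minimum at the reactant end of the path at B3LYP-D3(BJ)/def2-SVP in the gas phase that comes to 48.4 kcal/mol. Beside it stands a barrier in electronic energy above the minimum at the reactant end of the path at ωB97M-V/def2-TZVP//B3LYP-D3(BJ)/def2-SVP in the gas phase that comes to 55.4 kcal/mol.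

Now the question of sequence. Where does each bond reach the middle of its change? The three answers go side by side: N6-H9 reaches half of its change at 61% of the stretch of the path in which the bonds change; C9-H9 reaches half of its change at 60% of that stretch; C3-C7 reaches half of its change at 51% of that stretch. And how many stages does the profile have? The path has a single stage.

I go on past the top. Where has H9 gone, and what remains of the link between C3 and C7? I read the same three bonds at the far edge of the stretch. At 100% of the stretch of the path in which the bonds change the electronic energy at B3LYP-D3(BJ)/def2-SVP in the gas phase is 30.1 kcal/mol above the minimum at the reactant end of the path, with N6-H9 at 1.03 Å (bond order 0.86), C9-H9 at 2.07 Å (0.05), C3-C7 at 2.72 Å (0.04).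

The point at 100% of that stretch is not the path's end: its energy stands 14.0 kcal/mol above the minimum at the product end of the path. The step carries a 16.1 kcal/mol reaction energy in electronic energy between the minima at the two ends of the path at B3LYP-D3(BJ)/def2-SVP in the gas phase.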